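Bonds to make in `[CH2:9]=[N+:5]=[N-:1].CN(c1ccccc1)[C:7]#[N:3]>>CN(c1ccccc1)[C:7]1=[N:3][N:1]=[N:5][CH2:9]1` are C9-C7 and N1-N3, and the bonds to take down in order are C9-N5 and C7-N3. As drawn, from left to right, this step is a 1,3-dipolar cycloaddition of a diazo compound to a nitrile.

One partner is diazomethane, a chain of three heavy atoms. C9 is a methylene end with two hydrogens, double-bonded to the central N5, which carries the formal plus charge, and N5 is double-bonded to the terminal N1, which carries the formal minus charge. The other partner is the nitrile. C7 is triple-bonded to N3 and singly bonded to an amino nitrogen, and that nitrogen also carries a methyl group and a phenyl ring. N3 is the terminal atom of this molecule and bears no substituent. The pairing as drawn is end to end: the methylene carbon C9 bonds to the nitrile carbon C7, and the terminal nitrogen N1 bonds to the nitrile nitrogen N3. C9-N5 drops to a single bond. C7-N3 is a double bond in the product. N5-N1 is drawn double on both sides of the arrow. The product has a new five-membered ring of C7, N3, N1, N5 and C9, neutral as drawn, with both formal charges gone. C7 now bears the amino nitrogen, N3 and C9, and C9 is a ring methylene with its two hydrogens.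

Geometries from B3LYP-D3(BJ)/def2-SVP; on them electronic energies in the gas phase, barriers from the separated molecules. This step's barrier reads 19.2 kcal/mol at B3LYP-D3(BJ)/def2-SVP and 22.7 kcal/mol at ωB97M-V/def2-TZVP, a move by +3.5 kcal/mol. Its class, 51 steps computed alike, has a median of +3.6 kcal/mol for that change, with eight of ten from +2.9 kcal/mol to +7.6 kcal/mol: this step lies inside that span. Add the class's median to a barrier at B3LYP-D3(BJ)/def2-SVP: in eight of ten or more of these steps the sum lay within 4.0 kcal/mol of the barrier at ωB97M-V/def2-TZVP; on a next step of the class allow for as much. On this step itself 19.2 kcal/mol with the median added gives 22.8 kcal/mol, 0.1 kcal/mol from the 22.7 kcal/mol at ωB97M-V/def2-TZVP: within that allowance; with nothing added the two barriers lie 3.5 kcal/mol apart; this step is one of the 51 steps counted.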